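The question is how high the barrier of this step stands at each of three levels of theory, and how far those values lie from one another when all three use one set of structures.

The reaction as drawn is `CCOC(=O)[C:2]#[N+:9][S-:8].C[CH:7]=[O:5]>>CCOC(=O)[C:2]1=[N:9][S:8][C@H:7](C)[O:5]1`. C2 carries the ester group and is triply bonded to N9, which bears a positive formal charge; the negative formal charge stands on the terminal sulfur, S8. In the other partner, C7 carries a methyl group and a hydrogen and is doubly bonded to O5. Reading across the arrow, C2-O5 forms and S8-C7 forms, the triple bond C2-N9 drops to a double bond, and O5-C7 drops to a single bond. The atoms C2, N9, S8, C7 and O5 end up in a five-membered ring.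

As drawn, from left to right, this step is a 1,3-dipolar cycloaddition of a nitrile sulfide to a carbonyl group.

The saddle point and the minima on both sides were optimised at B3LYP-D3(BJ)/def2-SVP. Every other level here is a single point on those structures. Three questions are open. How high is the saddle point above the separated molecules at the level of the optimisation? What do the single points give? How far does each of them lie from that first value?

What follows is electronic energy at B3LYP-D3(BJ)/def2-SVP in the gas phase, with each barrier counted from the separated molecules, wherever nothing else is named. For the level of the optimisation, the path to the saddle point carries a 4.0 kcal/mol barrier in electronic energy above the separated molecules at B3LYP-D3(BJ)/def2-SVP in the gas phase. A single point with another basis set on those structures returns a 3.8 kcal/mol barrier in electronic energy above the separated molecules at B3LYP-D3(BJ)/6-31G(d)//B3LYP-D3(BJ)/def2-SVP in the gas phase. A single point with another functional, on the basis set of the optimisation, returns a 7.0 kcal/mol barrier in electronic energy above the separated molecules at ωB97X-D/def2-SVP//B3LYP-D3(BJ)/def2-SVP in the gas phase.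

Now the other end of the path, the product `CCOC(=O)C1=NS[C@H](C)O1`. The level of the optimisation yields a reaction energy that comes to -33.7 kcal/mol in electronic energy between the separate, relaxed molecules of the two sides at B3LYP-D3(BJ)/def2-SVP in the gas phase. The single point with another basis set yields a reaction energy that comes to -35.2 kcal/mol in electronic energy between the separate, relaxed molecules of the two sides at B3LYP-D3(BJ)/6-31G(d)//B3LYP-D3(BJ)/def2-SVP in the gas phase. The single point with another functional yields a reaction energy that comes to -40.1 kcal/mol in electronic energy between the separate, relaxed molecules of the two sides at ωB97X-D/def2-SVP//B3LYP-D3(BJ)/def2-SVP in the gas phase.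

Now the barriers again, each set beside the value at the level of the optimisation, in the same order of levels. For the other basis set, set against B3LYP-D3(BJ)/def2-SVP, B3LYP-D3(BJ)/6-31G(d)//B3LYP-D3(BJ)/def2-SVP moves the barrier, counted from the separated molecules, by 0.2 kcal/mol: the two values count as about the same; both barriers are in electronic energy in the gas phase. For the other functional, set against B3LYP-D3(BJ)/def2-SVP, ωB97X-D/def2-SVP//B3LYP-D3(BJ)/def2-SVP raises the barrier, counted from the separated molecules, by 3.0 kcal/mol; both barriers are in electronic energy in the gas phase.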